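In the ring of `O=c1[cH:2][cH:6][cH:1][cH:3]o1`, C3 is bonded to the ring oxygen and C2 to the ring carbonyl carbon, with C1 and C6 between them. In `[CH2:8]=[C:9](C)C=O`, C9 carries a methyl group and an aldehyde group, and C8 is a bare methylene end. The step as drawn is `O=c1o[cH:3][cH:1][cH:6][cH:2]1.C[C:9](C=O)=[CH2:8]>>C[C@@:9]1(C=O)[C@H:3]2OC(=O)[C@H:2]([CH:6]=[CH:1]2)[CH2:8]1`. The step drawn here, read from left to right, is a Diels-Alder reaction of a 2-pyrone with an alkene. Two bonds form, C2-C8 and C3-C9, while C8-C9 drops to a single bond and C6-C1 gains double-bond character.

The forecaster reasoned that the cyclic delocalization through the ester group would be spent on the way to the transition state. The forecaster mistook C3 for the electron-rich terminus, which in this pyrone is C2, and so judged the bonding of C3 to the substituted C9 to be the less natural regiochemistry. The forecaster thought that building a quaternary center at C9 would push the barrier up. The forecaster reasoned that the aldehyde group would still keep the reaction feasible by lowering the frontier orbital of the alkene. The forecaster concluded that the barrier would stand above that of simpler partners. Two sigma bonds in place of two pi bonds should make the reaction strongly downhill. The forecaster reasoned that the lost ring delocalization and the bridged lactone would claw part of that back.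

For the numbers, what follows is electronic energy at ωB97M-V/def2-TZVP on geometries from B3LYP-D3(BJ)/def2-SVP in the gas phase, with each barrier counted from the separated molecules, wherever nothing else is named. The calculation assigns the step a 19.5 kcal/mol barrier above the separated molecules, in electronic energy at ωB97M-V/def2-TZVP//B3LYP-D3(BJ)/def2-SVP in the gas phase. The blind forecast of 30.0 kcal/mol for the barrier in electronic energy above the separated molecules at ωB97M-V/def2-TZVP//B3LYP-D3(BJ)/def2-SVP in the gas phase came out 10.5 kcal/mol too high.

Zero-point energy gives a 20.9 kcal/mol barrier above the separated molecules, in electronic energy with zero-point energy at ωB97M-V/def2-TZVP//B3LYP-D3(BJ)/def2-SVP in the gas phase. Enthalpy gives a 20.2 kcal/mol barrier above the separated molecules, in enthalpy at ωB97M-V/def2-TZVP//B3LYP-D3(BJ)/def2-SVP in the gas phase. The free energy of activation is the difference in free energy between the saddle point and the starting molecules, the quantity that enters a rate constant. The harmonic treatment gives a 34.4 kcal/mol barrier above the separated molecules, in free energy (harmonic, 1 atm) at ωB97M-V/def2-TZVP//B3LYP-D3(BJ)/def2-SVP in the gas phase. The low modes after Grimme give a 34.7 kcal/mol barrier above the separated molecules, in free energy (low modes after Grimme, 1 atm) at ωB97M-V/def2-TZVP//B3LYP-D3(BJ)/def2-SVP in the gas phase. The change of standard state gives a 32.5 kcal/mol barrier above the separated molecules, in free energy (harmonic, 1 M) at ωB97M-V/def2-TZVP//B3LYP-D3(BJ)/def2-SVP in the gas phase and a 32.8 kcal/mol barrier above the separated molecules, in free energy (low modes after Grimme, 1 M) at ωB97M-V/def2-TZVP//B3LYP-D3(BJ)/def2-SVP in the gas phase.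

The functional and basis set come next. Level after level on the same structures (the saddle point and the minima on both sides, from B3LYP-D3(BJ)/def2-SVP), the barrier in electronic energy above the separated molecules in the gas phase reads 14.3 kcal/mol at B3LYP-D3(BJ)/def2-SVP, 14.4 kcal/mol at B3LYP-D3(BJ)/6-31G(d), 14.9 kcal/mol at PBE0-D3(BJ)/def2-TZVP, 21.7 kcal/mol at ωB97X-D/def2-TZVP and 19.5 kcal/mol at ωB97M-V/def2-TZVP. Taking the geometry's own level as the reference, in electronic energy in the gas phase, the change from B3LYP-D3(BJ)/def2-SVP to B3LYP-D3(BJ)/6-31G(d)//B3LYP-D3(BJ)/def2-SVP moves the barrier, counted from the separated molecules, by 0.1 kcal/mol: the two values count as about the same. Next, in electronic energy in the gas phase, the change from B3LYP-D3(BJ)/def2-SVP to PBE0-D3(BJ)/def2-TZVP//B3LYP-D3(BJ)/def2-SVP moves the barrier, counted from the separated molecules, by 0.6 kcal/mol: the two values count as about the same. Lastly among the levels, in electronic energy in the gas phase, the change from B3LYP-D3(BJ)/def2-SVP to ωB97X-D/def2-TZVP//B3LYP-D3(BJ)/def2-SVP raises the barrier, counted from the separated molecules, by 7.4 kcal/mol.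

Continuum solvent closes the comparison. At B3LYP-D3(BJ)/def2-SVP, in electronic energy, a conductor-like polarizable continuum model of acetonitrile in place of the gas phase raises the barrier, counted from the separated molecules, by 1.2 kcal/mol, while at B3LYP-D3(BJ)/def2-SVP, in electronic energy, the SMD (solvation model based on density) continuum model of acetonitrile in place of the gas phase moves the barrier, counted from the separated molecules, by 0.5 kcal/mol: the two values count as about the same. Likewise, at B3LYP-D3(BJ)/def2-SVP, in electronic energy, a conductor-like polarizable continuum model of toluene in place of the gas phase moves the barrier, counted from the separated molecules, by 0.6 kcal/mol: the two values count as about the same, while at B3LYP-D3(BJ)/def2-SVP, in electronic energy, the SMD (solvation model based on density) continuum model of toluene in place of the gas phase moves the barrier, counted from the separated molecules, by 0.6 kcal/mol: the two values count as about the same.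

The path has a -23.1 kcal/mol reaction energy between the minima at the two ends of the path, in electronic energy at ωB97M-V/def2-TZVP//B3LYP-D3(BJ)/def2-SVP in the gas phase. It also has a -15.8 kcal/mol reaction energy between the minima at the two ends of the path, in electronic energy at B3LYP-D3(BJ)/def2-SVP in the gas phase. The step has a -25.9 kcal/mol reaction energy between the separate, relaxed molecules of the two sides, in electronic energy at ωB97M-V/def2-TZVP//B3LYP-D3(BJ)/def2-SVP in the gas phase. The blind forecast of -16.0 kcal/mol for the reaction energy in electronic energy between the separate, relaxed molecules of the two sides at ωB97M-V/def2-TZVP//B3LYP-D3(BJ)/def2-SVP in the gas phase came out 9.9 kcal/mol too high.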